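Which bonds have to be made here, and which ones change their order? Look at the reaction as drawn: `Clc1ccccc1[C:9]#[N+:6][S-:7].CS[CH:2]=[CH2:8]>>CS[C@H:2]1[C:9](c2ccccc2Cl)=[N:6][S:7][CH2:8]1`. Two bonds form, C9-C2 and S7-C8. Nothing is broken outright, yet two multiple bonds are redrawn: C9-N6 is triple on the left and double on the right, and C2-C8 drops to a single bond.

Now take the partners one at a time. What is the partner with the chlorine? It is a nitrile sulfide, a chain of three atoms, C9, N6 and S7, with a formal plus on N6 and a formal minus on S7. C9 also carries a benzene ring, and that ring has its chlorine on the carbon next to the point of attachment. And the other partner? It is a vinyl sulfide: C2 and C8 are joined by a double bond, C2 carries a hydrogen and the methylthio group, and C8 is a methylene end.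

Which end goes where? Read the product: C9 is bonded to C2, the carbon with the methylthio group, and S7 is bonded to C8, the methylene carbon. The two ends of the chain span the two alkene carbons, so a ring closes. That ring has five members. Walk round it: C2, C9, N6, S7, C8, and back to C2. Which multiple bond remains in it? Only C9-N6, with the aryl group still on C9. Are any formal charges left? None: N6 and S7 are drawn neutral in the product, and the nitrogen-sulfur link is drawn single on both sides. C2 now holds four different groups, and the product is drawn as one of its two mirror forms.

No structure was relaxed in a solvent: each number there rests on single points at the gas-phase geometries and is set against the gas phase; energies are electronic, at B3LYP-D3(BJ)/def2-SVP, the barrier counted from the complex of the two partners; 0.5 kcal/mol or less counts as about the same. How high is the pass between the complex and the product? The calculation finds a barrier of 16.2 kcal/mol in the gas phase. In acetonitrile the conductor-like model raises the barrier by 0.8 kcal/mol and SMD raises it by 0.9 kcal/mol. In toluene the conductor-like model raises the barrier by 0.4 kcal/mol and SMD raises it by 0.8 kcal/mol: the first counts as about the same as in the gas phase. Between the two solvents in the conductor-like model the barrier differs by 0.4 kcal/mol, which counts as about the same. By charge is meant the IAO charge. The labelled atoms are C9, N6 and S7 of the chain and C2 and C8 of the vinyl group, and the bonds that change at them are C9-C2 and S7-C8, which form, C9-N6, drawn triple and then double, and C2-C8, which drops to a single bond. The labelled atoms bear about as much charge, whatever its sign, at the transition state as at the reactant end of the path. Take 100 steps computed alike whose labelled atoms bear about as much charge, signs aside, at the transition state: acetonitrile in the conductor-like model lowers the barrier in 48 of them, leaves it about the same in 35 and raises it in 17; this step is among the 17 with the higher barrier; in SMD acetonitrile raises this step's barrier.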